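`COC(=O)[CH:3]=[N+:8]=[N-:9].c1ccc([C:5]#[CH:7])nc1`

Five reacting atoms, C3, N8, N9, C7 and C5, make up the ring at the saddle point of the step `COC(=O)[CH:3]=[N+:8]=[N-:9].c1ccc([C:5]#[CH:7])nc1>>COC(=O)[C@H:3]1[N:8]=[N:9][CH:7]=[C:5]1c1ccccn1`. As drawn, from left to right, this step is a 1,3-dipolar cycloaddition of a diazo compound to an alkyne. The diazo compound `COC(=O)[CH:3]=[N+:8]=[N-:9]` bears the ester group on C3 and formal charges on its two nitrogens, positive on N8 and negative on N9. The alkyne `[CH:7]#[C:5]c1ccccn1` bears the pyridine ring on C5, and C7 carries a hydrogen. Two bonds form, C3-C5 and N9-C7. In the product `COC(=O)[C@H:3]1[N:8]=[N:9][CH:7]=[C:5]1c1ccccn1` the formal charges are gone, C3 is bonded to N8 and C5 by single bonds, and C7 is joined to C5 by a double bond that was a triple bond in the alkyne. The saddle point is s-cis: the non-reacting carbonyl group on C3 has its oxygen on the same side of its bond to C3 as the double bond C3-N8.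

The saddle point and the minima on both sides were optimised at B3LYP-D3(BJ)/def2-SVP. Each further level, PBE0-D3(BJ)/def2-SVP and ωB97X-D/6-311+G(d,p), is a single point on those geometries. Two questions stay open here. How high does the saddle point stand above the separated molecules? And how far does that height differ from one level to the next, and in which direction? What follows is electronic energy at B3LYP-D3(BJ)/def2-SVP in the gas phase, with each barrier counted from the separated molecules, wherever nothing else is named.

The shifts come ahead of the barriers themselves. The first single point keeps the basis set of the geometry and changes the functional. Set against B3LYP-D3(BJ)/def2-SVP, PBE0-D3(BJ)/def2-SVP//B3LYP-D3(BJ)/def2-SVP moves the barrier, counted from the separated molecules, by 0.7 kcal/mol: the two values count as about the same; both barriers are in electronic energy in the gas phase. The second single point has a different functional and a different basis set. Set against B3LYP-D3(BJ)/def2-SVP, ωB97X-D/6-311+G(d,p)//B3LYP-D3(BJ)/def2-SVP raises the barrier, counted from the separated molecules, by 5.5 kcal/mol; both barriers are in electronic energy in the gas phase.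

With the direction and size of each shift in hand, the barriers can stand side by side, in the same order of levels. On the geometries optimised at B3LYP-D3(BJ)/def2-SVP, the saddle point's and those of the minima on both sides, the barrier in electronic energy above the separated molecules in the gas phase comes to 12.6 kcal/mol at B3LYP-D3(BJ)/def2-SVP, 11.9 kcal/mol at PBE0-D3(BJ)/def2-SVP and 18.1 kcal/mol at ωB97X-D/6-311+G(d,p).

That leaves the two ends of the step: how much energy separates the molecules on the left of the equation from the product on the right? The calculation arrives at a reaction energy that comes to -50.6 kcal/mol between the separate, relaxed molecules of the two sides, in electronic energy at B3LYP-D3(BJ)/def2-SVP in the gas phase. Next comes a reaction energy that comes to -58.9 kcal/mol between the separate, relaxed molecules of the two sides, in electronic energy at PBE0-D3(BJ)/def2-SVP//B3LYP-D3(BJ)/def2-SVP in the gas phase. The third level brings a reaction energy that comes to -51.5 kcal/mol between the separate, relaxed molecules of the two sides, in electronic energy at ωB97X-D/6-311+G(d,p)//B3LYP-D3(BJ)/def2-SVP in the gas phase.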